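Let us start with what stands on the board. One partner is `[N-:8]=[N+:2]=[O:6]`, three atoms in a row, with a terminal nitrogen N8, a central nitrogen N2 and a terminal oxygen O6. The other is `[CH2:9]=[CH:7]C(=O)OC(C)C`, an alkene whose carbon C7 carries an isopropyl ester group, while C9 is a plain methylene end. In the product `CC(C)OC(=O)[C@@H:7]1[CH2:9][N:8]=[N:2][O:6]1` a new bond O6-C7 forms and a new bond N8-C9 forms, so a ring of five atoms closes, with the ester group on the carbon next to the ring oxygen. C7-C9 drops to a single bond, and so does N2-O6.

How high is the climb? The forecaster reasoned that the three-atom partner is a poor dipole. It reasoned that this linear molecule is very stable and that bending it toward the ring should cost a great deal. The barrier was therefore expected to lie above those of commoner dipoles. For the reaction energy, the forecaster thought that making two single bonds should release energy, but that the strong bonding in the triatomic and a weak nitrogen-oxygen bond in the ring should reduce the gain.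

Now we need a convention: the level is ωB97M-V/def2-TZVP//B3LYP-D3(BJ)/def2-SVP in the gas phase and the energies are given in electronic energy, unless something else is named; a barrier is counted from the separated molecules. For this saddle point we get a barrier of 28.1 kcal/mol in electronic energy above the separated molecules at ωB97M-V/def2-TZVP//B3LYP-D3(BJ)/def2-SVP in the gas phase. The blind forecast of 28.0 kcal/mol for the barrier in electronic energy above the separated molecules at ωB97M-V/def2-TZVP//B3LYP-D3(BJ)/def2-SVP in the gas phase came out 0.1 kcal/mol too low, which counts as a hit. On the thermochemistry of the ring closure, the blind forecast of -15.0 kcal/mol for the reaction energy in electronic energy between the separate, relaxed molecules of the two sides at ωB97M-V/def2-TZVP//B3LYP-D3(BJ)/def2-SVP in the gas phase came out 6.1 kcal/mol too low.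

That number is one of several for the same saddle point, so let us walk through the kinds of energy. With vibrations at rest included we have a barrier of 29.2 kcal/mol in electronic energy with zero-point energy above the separated molecules at ωB97M-V/def2-TZVP//B3LYP-D3(BJ)/def2-SVP in the gas phase. Next comes a barrier of 28.4 kcal/mol in enthalpy above the separated molecules at ωB97M-V/def2-TZVP//B3LYP-D3(BJ)/def2-SVP in the gas phase. The harmonic treatment then yields a barrier of 39.8 kcal/mol in free energy (harmonic, 1 atm) above the separated molecules at ωB97M-V/def2-TZVP//B3LYP-D3(BJ)/def2-SVP in the gas phase. In the treatment after Grimme, each vibration's entropy lies between that of a harmonic oscillator and that of a free rotor, closer to the rotor the softer the vibration, while zero-point energy and enthalpy stay harmonic. Done that way, the calculation gives a barrier of 40.4 kcal/mol in free energy (low modes after Grimme, 1 atm) above the separated molecules at ωB97M-V/def2-TZVP//B3LYP-D3(BJ)/def2-SVP in the gas phase. With the other standard state we write down a barrier of 38.5 kcal/mol in free energy (low modes after Grimme, 1 M) above the separated molecules at ωB97M-V/def2-TZVP//B3LYP-D3(BJ)/def2-SVP in the gas phase.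

Now we keep the geometries and change the level: the barrier in electronic energy above the separated molecules in the gas phase, always with the saddle point and the minima on both sides as optimised at B3LYP-D3(BJ)/def2-SVP, comes to 22.8 kcal/mol at B3LYP-D3(BJ)/def2-SVP, 20.6 kcal/mol at B3LYP-D3(BJ)/6-31G(d), 25.6 kcal/mol at M06-2X/6-31G(d), 24.9 kcal/mol at PBE0-D3(BJ)/def2-TZVP and 28.1 kcal/mol at ωB97M-V/def2-TZVP.

The solvent models go in the corner of the board. For acetonitrile, going from the gas phase to the SMD (solvation model based on density) continuum model of acetonitrile at B3LYP-D3(BJ)/def2-SVP, in electronic energy, lowers the barrier, counted from the separated molecules, by 1.3 kcal/mol. For toluene, going from the gas phase to the SMD (solvation model based on density) continuum model of toluene at B3LYP-D3(BJ)/def2-SVP, in electronic energy, moves the barrier, counted from the separated molecules, by 0.8 kcal/mol, which counts as about the same.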